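How high is the barrier for this step on a methoxy-substituted ring, and what does its transition state look like?

Let us take it slowly, beginning with what the forecaster had in front of it. What it could see was the drawn step, `CO[C:7]1=[CH:9][C@@H:3]([SiH3:5])[CH:8]=[CH:1]1>>CO[C:7]1=[CH:1][C@H:8]([SiH3:5])[CH:3]=[CH:9]1`, along with the list of bonds that change. What it could not see was any number from the calculation.

As drawn, from left to right, this step is a [1,5]-sigmatropic shift of a silyl group around a cyclopentadiene ring.

Now read the structures. The ring has five carbons. C7 carries the methoxy group and is doubly bonded to C9. C3 carries the silyl group, with Si5 as its silicon, and is joined to C9 and C8. C8 is doubly bonded to C1, and C1 is joined to C7. Across the step, Si5-C8 forms and Si5-C3 breaks. C3-C9 rises to a double bond and C1-C7 rises to a double bond. C8-C1 drops to a single bond and C7-C9 drops to a single bond.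

The forecaster reasoned that reactant and product have the same constitution, with the methoxy-bearing carbon in the same relation to the silyl-bearing carbon on both sides. It concluded that the step should be close to thermoneutral and the transition state symmetric. Silicon should then bridge C3 and C8 equally. The forecaster argued that a large, polarizable silicon with low-lying empty orbitals would sit comfortably between two carbons. It also expected the long silicon-carbon bond to stretch cheaply. The methoxy group on C7 was thought to help slightly by pushing electron density into the delocalized ring carbons. The forecaster guessed a figure for the free-energy barrier from these points. It expected the breaking and forming silicon-carbon bonds to reach one equal length, which would place the transition state centrally between reactant and product.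

Let us turn to the calculation and begin with the shape of the path. The path has a single stage. At its two ends the silicon has Si5-C3 at 1.92 Å at the reactant end of the path and Si5-C8 at 1.91 Å at the product end of the path. The saddle point has Si5-C8 at 2.17 Å at the transition state. The forecast of 2.25 Å for Si5-C8 is 0.08 Å longer than the calculated value and counts as a hit. The bond to the old carbon stands at Si5-C3 at 2.15 Å. The forecast of 2.25 Å for Si5-C3 is 0.10 Å longer than the calculated value and counts as a hit.

A second measure of these bonds comes from the electrons. The charges are IAO charges and the bond orders are of Wiberg's kind, in the IAO basis, at B3LYP-D3(BJ)/def2-SVP. The two silicon bonds show an Si5-C8 bond order of 0.43 at the transition state and an Si5-C3 bond order of 0.44. Around the ring the saddle point has a C3-C9 bond order of 1.34 and a C1-C7 bond order of 1.37. The other two ring bonds come to a C8-C1 bond order of 1.33 and a C7-C9 bond order of 1.37.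

The charges are best read in pairs. For silicon the calculation sets a charge of 0.65 e on Si5 at the reactant end of the path beside a charge of 0.66 e on Si5 at the transition state. C3 goes from a charge of -0.35 e on C3 at the reactant end of the path to a charge of -0.24 e on C3 at the transition state. C8 goes from a charge of -0.15 e on C8 at the reactant end of the path to a charge of -0.23 e on C8 at the transition state.

Now we can ask how far each silicon bond has travelled. Si5-C8 has made 49% of its change in bond order, and Si5-C3 has made 48% of its change in bond order. The two forming and breaking bonds have made 48% of their change in bond order on average. On the look of the saddle point, the blind forecast that the transition state would be central holds: the transition state is central.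

That leaves the energy, your opening question. What follows is free energy (harmonic, 1 M) at ωB97M-V/def2-TZVP on geometries from B3LYP-D3(BJ)/def2-SVP in the gas phase wherever nothing else is named, with each barrier counted from the minimum at the reactant end of the path. Across the whole step the calculation finds a reaction energy of -2.7 kcal/mol in free energy (harmonic, 1 M) between the minima at the two ends of the path at ωB97M-V/def2-TZVP//B3LYP-D3(BJ)/def2-SVP in the gas phase. The surroundings can be varied as well. Going from the gas phase to the SMD (solvation model based on density) continuum model of acetonitrile at B3LYP-D3(BJ)/def2-SVP, in electronic energy, moves the barrier, counted from the reactant at its lowest located minimum, by 0.6 kcal/mol, which counts as about the same. Going from the gas phase to the SMD (solvation model based on density) continuum model of toluene at B3LYP-D3(BJ)/def2-SVP, in electronic energy, moves the barrier, counted from the reactant at its lowest located minimum, by 0.2 kcal/mol, which counts as about the same. Last comes the barrier itself, taken across several methods. On the geometries optimised at B3LYP-D3(BJ)/def2-SVP, the saddle point's and those of the minima on both sides, the barrier in free energy (harmonic, 1 M) above the minimum at the reactant end of the path in the gas phase comes to 14.2 kcal/mol at B3LYP-D3(BJ)/def2-SVP, 12.4 kcal/mol at M06-2X/6-31G(d), 11.4 kcal/mol at PBE0-D3(BJ)/def2-TZVP, 14.5 kcal/mol at ωB97X-D/6-311+G(d,p) and 13.0 kcal/mol at ωB97M-V/def2-TZVP. The blind forecast of 13.0 kcal/mol for the barrier in free energy (harmonic, 1 M) above the minimum at the reactant end of the path at ωB97M-V/def2-TZVP//B3LYP-D3(BJ)/def2-SVP in the gas phase is exactly the calculated value and counts as a hit.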